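Start with what you can read off the drawing, `CC(=O)[C:6]1=[CH:9][C@:11]2(Cl)[C:3](=O)[O:8][C@H:2]1[CH:5]=[CH:10]2>>O=[C:3]=[O:8].CC(=O)[c:6]1[cH:2][cH:5][cH:10][c:11](Cl)[cH:9]1`: a chlorine sits on C11, a hydrogen on C2, a carbonyl oxygen on C3, and an acetyl group on C6, right next to C2. The step drawn here, read from left to right, is a retro-Diels-Alder loss of carbon dioxide from the bicyclic adduct of a 2-pyrone and an alkyne. What is the reactant? It is one molecule, a bicyclic lactone with C2 and C11 as its bridgeheads. C3 and O8 form the lactone bridge between them, and the carbon pairs C6, C9 and C5, C10 form the two alkene bridges. What stands on the product side? There are two molecules. One is carbon dioxide, made up of C3, O8 and the carbonyl oxygen. The other is a chlorinated acetophenone, with chlorine and acetyl group meta to each other on a benzene ring of the six carbons C2, C5, C10, C11, C9 and C6. Which bonds are gone? Two break: C11-C3 and C2-O8. Which bonds are new? Between atoms that stood apart, none forms. O8-C3 rises to a double bond. C11-C10, C11-C9, C5-C2 and C2-C6, single as drawn in the reactant, become bonds of the benzene ring. C9-C6 and C10-C5, double as drawn in the reactant, become bonds of that ring as well. Energies, geometries and harmonic frequencies alike come from B3LYP-D3(BJ)/def2-SVP, gas phase; the class is one in which one molecule becomes two; each reaction energy is the difference between the separate, relaxed molecules of the two sides: what the product side has, less what the reactant side has. The correction of this step is -1.6 kcal/mol: its reaction energy is -50.9 kcal/mol in electronic energy and -52.5 kcal/mol with zero-point energy. Every vibration keeps some energy even at absolute zero, its zero-point energy; where one molecule splits, some of its vibrations turn into translation and rotation of the two parts, which takes from the product side's zero-point energy. Over all 8,144 computed steps in which one molecule becomes two, whatever their class, none larger than 24 non-hydrogen atoms, the median correction is -3.8 kcal/mol, four in five from -5.0 kcal/mol to -2.4 kcal/mol; without a class to go by, the estimate is the electronic reaction energy less 3.8 kcal/mol, give or take 1.4 kcal/mol. Within the class, over 367 counted steps, the correction has its median at -2.1 kcal/mol; -2.4 kcal/mol to -1.6 kcal/mol holds four of five; this step lies at the upper end of that range. On a further step of the class the estimate of the reaction energy with zero-point energy is its electronic reaction energy less 2.1 kcal/mol, give or take 0.5 kcal/mol, that range's farthest reach from its median; neither margin says how accurate a reaction energy is at this level: each measures the spread of the correction. On this step the coarser rule gives -54.7 kcal/mol against -52.5 kcal/mol computed: 2.2 kcal/mol apart, outside the coarser rule's margin of 1.4 kcal/mol. The class's rule yields -50.9 kcal/mol less 2.1 kcal/mol, that is -53.0 kcal/mol, and leaves 0.5 kcal/mol to the computed -52.5 kcal/mol: inside the class's margin of 0.5 kcal/mol; here the class's rule comes nearer.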